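`CO[C:4](=[CH2:3])/[CH:6]=[CH:9]/OC.N#C[C:8]#[C:7]C#N`

The ring to watch holds six atoms at the saddle point, C3, C4, C6, C9, C7 and C8, and the reaction as drawn is `CO[C:4](=[CH2:3])/[CH:6]=[CH:9]/OC.N#C[C:8]#[C:7]C#N>>CO[C:4]1=[CH:6][C@H:9](OC)[C:7](C#N)=[C:8](C#N)[CH2:3]1`. As drawn, from left to right, this step is a Diels-Alder reaction with an alkyne as the dienophile.

Reading the drawing, C3 is the methylene end of the chain and C9 is its other end, which carries a methoxy group. C4 carries the second methoxy group. The alkyne carbons C7 and C8 each carry a cyano group. Two new bonds form: C3-C8 closes one side and C9-C7 closes the other. Along the chain, C4-C6 rises to a double bond, while C3-C4 and C6-C9 each drop to a single bond. The triple bond C8-C7 ends up as a double bond in the product, with both cyano groups still in place.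

The saddle point and the minima on both sides were optimised at B3LYP-D3(BJ)/def2-SVP, and every other level here is a single point on those structures. How high is the barrier to this step? How much does that figure depend on the level used? When I read a barrier in a paper, those are the things I want to know. Here the level is B3LYP-D3(BJ)/def2-SVP in the gas phase, energies are told in electronic energy and a barrier is measured from the separated molecules, save where something else is named.

The shifts come one level at a time. The opening level differs from the geometry's own level in both functional and basis set. Set against B3LYP-D3(BJ)/def2-SVP, M06-2X/6-31G(d)//B3LYP-D3(BJ)/def2-SVP raises the barrier, counted from the separated molecules, by 3.6 kcal/mol; both barriers are in electronic energy in the gas phase. The next level changes the functional and keeps the basis set of the geometry's own level. Set against B3LYP-D3(BJ)/def2-SVP, PBE0-D3(BJ)/def2-SVP//B3LYP-D3(BJ)/def2-SVP lowers the barrier, counted from the separated molecules, by 2.1 kcal/mol; both barriers are in electronic energy in the gas phase. Staying with that functional, the level after it changes the basis set. Set against B3LYP-D3(BJ)/def2-SVP, PBE0-D3(BJ)/def2-TZVP//B3LYP-D3(BJ)/def2-SVP moves the barrier, counted from the separated molecules, by 0.2 kcal/mol: the two values count as about the same; both barriers are in electronic energy in the gas phase. The last level brings in another functional and keeps the basis set of the one before it. Set against B3LYP-D3(BJ)/def2-SVP, ωB97X-D/def2-TZVP//B3LYP-D3(BJ)/def2-SVP raises the barrier, counted from the separated molecules, by 6.2 kcal/mol; both barriers are in electronic energy in the gas phase.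

Now the barriers themselves, with the geometry's own level at the head of the line and the others in the same order. Keeping the structures of the saddle point and of the minima on both sides as B3LYP-D3(BJ)/def2-SVP gave them, the barrier in electronic energy above the separated molecules in the gas phase is 5.0 kcal/mol at B3LYP-D3(BJ)/def2-SVP, 8.6 kcal/mol at M06-2X/6-31G(d), 2.9 kcal/mol at PBE0-D3(BJ)/def2-SVP, 4.8 kcal/mol at PBE0-D3(BJ)/def2-TZVP and 11.2 kcal/mol at ωB97X-D/def2-TZVP.

Now the reaction energies, in that order again, for going from the two separate starting molecules to the product. The calculation opens with a -59.9 kcal/mol reaction energy at B3LYP-D3(BJ)/def2-SVP in the gas phase, in electronic energy, between the separate, relaxed molecules of the two sides. Next comes a -65.2 kcal/mol reaction energy at M06-2X/6-31G(d)//B3LYP-D3(BJ)/def2-SVP in the gas phase, in electronic energy, between the separate, relaxed molecules of the two sides. The third entry is a -69.9 kcal/mol reaction energy at PBE0-D3(BJ)/def2-SVP//B3LYP-D3(BJ)/def2-SVP in the gas phase, in electronic energy, between the separate, relaxed molecules of the two sides. Then comes a -66.4 kcal/mol reaction energy at PBE0-D3(BJ)/def2-TZVP//B3LYP-D3(BJ)/def2-SVP in the gas phase, in electronic energy, between the separate, relaxed molecules of the two sides. The line closes with a -63.2 kcal/mol reaction energy at ωB97X-D/def2-TZVP//B3LYP-D3(BJ)/def2-SVP in the gas phase, in electronic energy, between the separate, relaxed molecules of the two sides.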